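Start with the groups on and next to the reacting atoms in `O=[C:6]1[O:7][CH2:1][CH:5]=[CH:8][C@H:3]1C1CCC1>>O=[C:6]=[O:7].C1CC(/[CH:3]=[CH:8]\[CH:5]=[CH2:1])C1`. As drawn, from left to right, this step is a retro-hetero-Diels-Alder loss of carbon dioxide from a 3,6-dihydro-2-pyranone to a diene. The starting material `O=[C:6]1[O:7][CH2:1][CH:5]=[CH:8][C@H:3]1C1CCC1` is a six-membered ring made of C6, O7, C1, C5, C8 and C3. C6 is the carbonyl carbon of a ring ester group, and O7 is the ring oxygen of that ester. C1 is a methylene carbon between O7 and C5. C3 stands next to the carbonyl carbon and carries one hydrogen and a cyclobutyl group, and it is drawn as a stereocentre. C8 and C5 are the two carbons of the ring double bond, each with one hydrogen, and C8 is bonded to C3. On the product side stand two molecules. One is carbon dioxide `O=[C:6]=[O:7]`, built from C6, O7 and the carbonyl oxygen. The other is the open-chain diene `C1CC(/[CH:3]=[CH:8]\[CH:5]=[CH2:1])C1`, a chain running from C3 through C8 and C5 to C1, with the cyclobutyl group at its C3 end. C3-C6 breaks, and C1-O7 breaks. C3-C8 rises to a double bond, drawn cis, and C5-C1 rises to a double bond. O7-C6 rises to a double bond as well, and C8-C5 drops to a single bond. C3 is now an alkene carbon, and the drawn stereocentre is gone. The geometries come from B3LYP-D3(BJ)/def2-SVP and stay the same at both levels; by reaction energy is meant the difference between the separate, relaxed molecules of the two sides; the comparison is of electronic energies in the gas phase. For this step the calculation gives a reaction energy of 1.0 kcal/mol at B3LYP-D3(BJ)/def2-SVP and of -5.8 kcal/mol at B3LYP-D3(BJ)/def2-TZVP: the reaction energy shifts by -6.8 kcal/mol; the reaction energy's sign turns between the two levels. In this class, with 492 steps counted, the same change of level shifts the reaction energy by -6.4 kcal/mol in the median, by -7.1 kcal/mol to -5.9 kcal/mol in eight of ten; this step is among those counted and lies inside that span. Given a further step of the class, the reaction energy at B3LYP-D3(BJ)/def2-TZVP is estimated as the one at B3LYP-D3(BJ)/def2-SVP less 6.4 kcal/mol, with a margin of 0.7 kcal/mol, as far as that span reaches from the median; that margin is on the change of level alone. This step by the rule: 1.0 kcal/mol less 6.4 kcal/mol comes to -5.4 kcal/mol, against -5.8 kcal/mol at B3LYP-D3(BJ)/def2-TZVP, 0.4 kcal/mol away, inside the margin.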